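Draw the ring and look at what sits around the sulfur. In `O=[S:6]1(=O)[CH2:9][CH:5]=[C:7](c2ccccc2Cl)[CH2:2]1`, S6 carries two oxygens and stands in a five-membered ring between two methylene carbons, C2 and C9. C7 stands next to C2 and bears the ortho-chlorophenyl group. C5, the other alkene carbon, bears one hydrogen and stands next to C9. C9-S6 breaks and C2-S6 breaks. C5-C7 drops to a single bond, C9-C5 rises to a double bond and C7-C2 rises to a double bond. What leaves is `O=S=O`, and what stays is the diene `C=CC(=C)c1ccccc1Cl`.

The forecaster reasoned that the barrier should be set mainly by the two carbon-sulfur bonds that must weaken at once. The forecaster judged that the aryl group on C7 should matter little because it stands remote from those bonds. The forecaster concluded that the barrier should lie close to that of a ring with no aryl group. The forecaster reasoned that the loss of two carbon-sulfur bonds would be only partly repaid by new carbon-carbon bonding. The forecaster expected the ortho chlorine to twist the aryl ring, which would allow only partial conjugation with the diene. The forecaster concluded that the extrusion should be uphill in electronic energy, and that this conjugation should trim the figure a little.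

Now the ground rules for the figures: what follows is electronic energy at ωB97M-V/def2-TZVP on geometries from B3LYP-D3(BJ)/def2-SVP in the gas phase wherever nothing else is named, with each barrier counted from the reactant at its lowest located minimum. Getting over the saddle point takes, in the calculation, a barrier of 33.2 kcal/mol in electronic energy above the reactant at its lowest located minimum at ωB97M-V/def2-TZVP//B3LYP-D3(BJ)/def2-SVP in the gas phase. The blind forecast of 33.0 kcal/mol for the barrier in electronic energy above the reactant at its lowest located minimum at ωB97M-V/def2-TZVP//B3LYP-D3(BJ)/def2-SVP in the gas phase was 0.2 kcal/mol too low, which counts as a hit.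

A chemist heating a flask deals in other kinds of energy, so we go through them one at a time. With the zero-point energy of the vibrations counted, the climb comes out as a barrier of 31.3 kcal/mol in electronic energy with zero-point energy above the reactant at its lowest located minimum at ωB97M-V/def2-TZVP//B3LYP-D3(BJ)/def2-SVP in the gas phase. The enthalpy of activation is the heat that must go into the molecule to bring it to the saddle point at constant pressure. For this quantity the computed value is a barrier of 31.6 kcal/mol in enthalpy above the reactant at its lowest located minimum at ωB97M-V/def2-TZVP//B3LYP-D3(BJ)/def2-SVP in the gas phase.

The harmonic treatment gives a barrier of 30.8 kcal/mol in free energy (harmonic, 1 atm) above the reactant at its lowest located minimum at ωB97M-V/def2-TZVP//B3LYP-D3(BJ)/def2-SVP in the gas phase. With the standard state changed, we read a barrier of 30.8 kcal/mol in free energy (harmonic, 1 M) above the reactant at its lowest located minimum at ωB97M-V/def2-TZVP//B3LYP-D3(BJ)/def2-SVP in the gas phase. Handling the low modes separately yields a barrier of 30.9 kcal/mol in free energy (low modes after Grimme, 1 atm) above the reactant at its lowest located minimum at ωB97M-V/def2-TZVP//B3LYP-D3(BJ)/def2-SVP in the gas phase. The same handling on the other standard state yields a barrier of 30.9 kcal/mol in free energy (low modes after Grimme, 1 M) above the reactant at its lowest located minimum at ωB97M-V/def2-TZVP//B3LYP-D3(BJ)/def2-SVP in the gas phase.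

So far the count has started from the reactant's lowest minimum. The path of this step has a starting point of its own, which gives a barrier of 33.4 kcal/mol in electronic energy above the minimum at the reactant end of the path at ωB97M-V/def2-TZVP//B3LYP-D3(BJ)/def2-SVP in the gas phase.

That leaves the balance of the whole change. Between the ring and its two products stands a 17.9 kcal/mol reaction energy in electronic energy between the separate, relaxed molecules of the two sides at ωB97M-V/def2-TZVP//B3LYP-D3(BJ)/def2-SVP in the gas phase. The blind forecast of 17.0 kcal/mol for the reaction energy in electronic energy between the separate, relaxed molecules of the two sides at ωB97M-V/def2-TZVP//B3LYP-D3(BJ)/def2-SVP in the gas phase was 0.9 kcal/mol too low, which counts as a hit.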